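`CC(C)/[N:2]=[CH:1]/[O:5][C:6](C)=O>>CC(C)[N:2]([C:6](C)=O)[CH:1]=[O:5]`

`C[C:6](=O)[O:5]/[CH:1]=[N:2]/c1cccc([N+](=O)[O-])c1>>C[C:6](=O)[N:2](c1cccc([N+](=O)[O-])c1)[CH:1]=[O:5]`

The two reactions shown share their class: either one, taken from left to right as drawn, is a Mumm rearrangement.

One group separates the two reactions: the isopropyl member has an isopropyl group on N2, and the 3-nitrophenyl member has a 3-nitrophenyl group on that nitrogen. On the left-hand side of each reaction stands a molecule in which an acetyl group, with C6 as its carbonyl carbon, is tied through O5 to C1, and C1 is double-bonded to N2. On the right-hand side stands a nitrogen, N2, carrying three carbon groups: the acetyl group through C6, a formyl group through C1, and the varied group.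

The right-hand side has one bond that the left-hand side lacks: N2-C6 forms. One bond is gone: O5-C6 breaks. The drawing also shows two changes at C1: C1-N2 drops to a single bond, and C1-O5 rises to a double bond.

The varied group stands directly on N2 on both sides, and N2 is an atom whose bonds change. Through N2 the group is next to C1 on both sides, and next to C6 on the right-hand side alone. In the isopropyl member, the carbon bearing the two methyl groups is the atom joined to N2. In the 3-nitrophenyl member, a ring carbon is joined to N2, and the nitro group stands further off: one ring carbon lies between that carbon and the carbon bearing the nitro group.

The four numbers rest on the structures optimised in the gas phase; lower means more negative or less positive, and a lower member is named only where the two differ by more than 1.0 kcal/mol; either member's reaction energy is a difference between the reactant and the product, each at its lowest located minimum: right-hand side less left-hand side; only the medium changes; the reaction energies stay electronic and at B3LYP-D3(BJ)/def2-SVP.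

In the gas phase, -16.6 kcal/mol is computed as the reaction energy of the isopropyl member, -12.5 kcal/mol as that of the 3-nitrophenyl member: a difference of 4.1 kcal/mol, and the isopropyl member lies lower.

Taken in a conductor-like polarizable continuum model of acetonitrile, the reaction energy is -17.5 kcal/mol in the isopropyl member's case and -13.9 kcal/mol in the 3-nitrophenyl member's; the isopropyl member's reaction energy is the lower of the two, by 3.6 kcal/mol.

Run the 3-nitrophenyl member's reaction forwards and the isopropyl member's backwards, on paper: the energy of that exchange is the 3-nitrophenyl member's reaction energy less the isopropyl member's.

As the medium changes, the isopropyl member's reaction energy shifts by -0.9 kcal/mol, the 3-nitrophenyl member's by -1.4 kcal/mol; that takes the difference from +4.1 kcal/mol to +3.6 kcal/mol: a change of 0.5 kcal/mol.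

In this class, where 136 pairs of 109 reactions are counted, a pair's difference changes by a median of 0.7 kcal/mol, against 0.9 kcal/mol for a reaction energy alone, both as sizes; in eight pairs out of ten the change is 1.2 kcal/mol or less; 96 pairs can be ranked in the gas phase, and in the conductor-like model of acetonitrile the ranking is unchanged in 92, reversed in none and lost, as too close, in 4; this pair was itself counted.

Looking ahead to the next pair of this class, the difference in the gas phase serves as the estimate in the conductor-like model of acetonitrile, to within 1.2 kcal/mol eight times out of ten; of the 96 ranked pairs the ranking survives in 92; the 0.7 kcal/mol of a difference compares with 0.9 kcal/mol for a reaction energy on its own: larger, though not double; the accuracy of the continuum model is not what these counts test.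

This pair: a change of 0.5 kcal/mol in the difference, within the 1.2 kcal/mol that covers eight pairs in ten; in the gas phase as in the conductor-like model of acetonitrile, the lower reaction energy belongs to the isopropyl member.

How often such an estimate holds was counted on some computed cases of the class; for further cases it may hold less often.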